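What the forecaster could see: the structures, the bonds that change, the level, the medium and what was asked. What it could not see: any number of the calculation, so no energy, no length and no bond order.

The step as drawn, with labels on the reacting atoms: `CCO/[C:8](=[CH:4]\COC[CH:3]=[CH2:7])[CH:9]=[CH2:6]>>CCO[C:8]1=[CH:9][CH2:6][CH2:7][C@H:3]2COC[C@@H:4]21`

The step drawn here, read from left to right, is an intramolecular Diels-Alder reaction.

Reading the drawing before anything else. The diene is the four-carbon run C4, C8, C9, C6, with double bonds at C4-C8 and C9-C6. The ethoxy group stands on C8. The dienophile is the terminal vinyl group, with C3 double-bonded to C7. A tether of three atoms links C4 to C3: a methylene, an oxygen, a methylene. Two bonds form, C4-C3 and C6-C7. C8-C9 rises to a double bond. C4-C8 drops to a single bond, C9-C6 drops to a single bond, and C3-C7 drops to a single bond. The product has a six-membered ring of carbons fused to a five-membered ring that holds the oxygen. The saddle point in these notes is the trans one: the two rings meet at C4-C3, and the ring fusion is trans.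

Now the forecast, kept apart from everything computed. The forecaster reasoned that the dienophile carried no activating group. It reasoned that the electronic push would come almost entirely from the ethoxy-bearing diene. That push should give only modest polarization. The forecaster thought that the ethoxy group on C8 would raise electron density chiefly at C4. It reasoned that C4 was also the terminus pinned by the short tether. Both effects should make C4-C3 the shorter forming bond at the transition state, and C6-C7 between the two free termini should stay the longer one.

For the barrier the forecaster argued that a short tether closing a five-membered ring would cost energy. That cost should be greater for the trans fusion than for the cis one. It expected the trans fold to force the dienophile to tilt away from the parallel approach over the diene. The forecaster assumed that the loss of conformational freedom and the unactivated alkene would both add to the climb. It expected an entropic penalty on top of an enthalpic one. On the geometry the forecaster pictured a saddle point neither very early nor very late. It concluded that the transition state would be central.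

Now the calculation. What follows is free energy (harmonic, 1 atm) at ωB97X-D/def2-TZVP on geometries from B3LYP-D3(BJ)/def2-SVP in the gas phase, with each barrier counted from the reactant at its lowest located minimum, wherever nothing else is named.

How high is the climb from the reactant? On the geometries optimised at B3LYP-D3(BJ)/def2-SVP, the saddle point's and those of the minima on both sides, the barrier in free energy (harmonic, 1 atm) above the reactant at its lowest located minimum in the gas phase comes to 25.4 kcal/mol at B3LYP-D3(BJ)/def2-SVP, 27.3 kcal/mol at B3LYP-D3(BJ)/def2-TZVP, 28.6 kcal/mol at M06-2X/6-31G(d), 24.1 kcal/mol at PBE0-D3(BJ)/def2-TZVP and 31.3 kcal/mol at ωB97X-D/def2-TZVP. The blind forecast of 30.0 kcal/mol for the barrier in free energy (harmonic, 1 atm) above the reactant at its lowest located minimum at ωB97X-D/def2-TZVP//B3LYP-D3(BJ)/def2-SVP in the gas phase lies 1.3 kcal/mol under the calculated value and counts as a hit.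

The whole step, from reactant to product, comes with a reaction energy of -32.7 kcal/mol in free energy (harmonic, 1 atm) between the reactant and the product, each at its lowest located minimum at ωB97X-D/def2-TZVP//B3LYP-D3(BJ)/def2-SVP in the gas phase.

Two checks on the medium come next, both on the barrier. At B3LYP-D3(BJ)/def2-SVP, in electronic energy, the SMD (solvation model based on density) continuum model of acetonitrile in place of the gas phase moves the barrier, counted from the reactant at its lowest located minimum, by 0.6 kcal/mol: the two values count as about the same. At B3LYP-D3(BJ)/def2-SVP, in electronic energy, the SMD (solvation model based on density) continuum model of toluene in place of the gas phase moves the barrier, counted from the reactant at its lowest located minimum, by 0.4 kcal/mol: the two values count as about the same.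

On to the saddle point itself, which has a single imaginary frequency of 458i cm-1. In that mode, C4-C3 makes up 42% of the stretching of the two forming bonds in the imaginary mode, and C6-C7 makes up 58% of the stretching of the two forming bonds in the imaginary mode. Along the path the bonds change in one stage, and along the path C4-C3 and C6-C7 change together.

Then the geometry, one forming bond at a time. For the bond between the tethered carbons, the optimised structure has C4-C3 at 2.19 Å at the transition state. The forecast of 2.15 Å for C4-C3 is 0.04 Å shorter than the calculated value and counts as a hit. For the bond between the two free termini, the same structure has C6-C7 at 2.34 Å. The forecast of 2.45 Å for C6-C7 is 0.11 Å longer than the calculated value and counts as a hit. For scale, the path ends with C4-C3 at 1.53 Å at the product end of the path and C6-C7 at 1.54 Å.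

One convention before going on: bond orders are Wiberg bond orders in the IAO basis and charges are IAO charges, at B3LYP-D3(BJ)/def2-SVP. The saddle point has C4-C3 with a bond order of 0.34 at the transition state and C6-C7 with a bond order of 0.34. Among the three bonds drawn double in the reactant, it has C4-C8 with a bond order of 1.41, C9-C6 with a bond order of 1.55 and C3-C7 with a bond order of 1.54. The middle bond of the diene shows C8-C9 with a bond order of 1.30.

How far have the new bonds come? C4-C3 has covered 34% of the way to its product bond order, and C6-C7 has covered 33% of the way to its product bond order. On average the two forming bonds stand at 34% of their change in bond order. On the look of the saddle point, the blind forecast that the transition state would be central does not hold: this is an early transition state.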